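The question is which bonds change in the step `C[Si](C)(C)[C:4]1=[CH:3][C:2](=O)[C@@H:9]1F>>C[Si](C)(C)/[C:4]([CH:3]=[C:2]=O)=[CH:9]/F`, and how its computed barrier stands within its class.

In the reactant, a trimethylsilyl group sits on C4, a fluorine and a hydrogen on C9, a carbonyl oxygen on C2 and a hydrogen on C3.

As drawn, from left to right, this step is an electrocyclic ring opening of a cyclobutenone to a vinylketene.

The cyclobutenone is a four-membered carbocycle whose ring runs through C2, C3, C4 and C9 in that sequence, with its double bond between C3 and C4. C9 is a stereocentre as drawn. C2-C9 breaks, which opens the ring and leaves C3 and the oxygen as the only partners of C2. C2-C3 rises to a double bond, and C2 becomes the central carbon of the ketene unit, doubly bonded to both C3 and the oxygen. C3-C4 drops to a single bond. C4-C9 rises to a double bond. This new double bond is drawn with the fluorine trans to the trimethylsilyl group, and C9 is no longer a stereocentre in the vinylketene.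

All barriers rest on electronic energies from B3LYP-D3(BJ)/def2-SVP; the geometries are those optimised in the gas phase, and a solvent model enters by single-point energies on them; a barrier is counted from the reactant at its lowest located minimum.

From the gas phase to a conductor-like polarizable continuum model of toluene this step's barrier goes from 35.8 kcal/mol to 36.4 kcal/mol, a shift of +0.6 kcal/mol with the change of medium.

Among the steps counted for the class, 919 in all, the shifts centre on a median of +0.8 kcal/mol, with eight of ten inside +0.3 kcal/mol to +1.1 kcal/mol; this step, itself counted, lies within that span.

As for a further step of this class, the barrier in the gas phase plus 0.8 kcal/mol serves as the estimate of the one in the conductor-like model of toluene, in most cases within 0.5 kcal/mol (so far does the span reach from its median); the margin speaks of the shift alone and leaves open whether the continuum model is right; at 0.5 kcal/mol the margin is over half of the median's 0.8 kcal/mol: the rule says which way the barrier shifts rather than how far.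

Carried out on this step, the rule gives 35.8 kcal/mol plus 0.8 kcal/mol, that is 36.6 kcal/mol; the barrier computed in the conductor-like model of toluene is 36.4 kcal/mol, a distance of 0.2 kcal/mol, inside the margin; without the 0.8 kcal/mol of the rule the gap is 0.6 kcal/mol.

How often such an estimate holds was counted on some computed cases of the class; for further cases it may hold less often.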